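`N/[N:7]=[C:1](\O)[O:4][CH:6]=O`

Bonds to make and break: C6-N7 has to form and C6-O4 has to break, in `N/[N:7]=[C:1](\O)[O:4][CH:6]=O>>N[N:7]([CH:6]=O)[C:1](O)=[O:4]`. What changes in this step is this: a carbon-nitrogen bond forms, a carbon-oxygen bond breaks, a carbon-oxygen single bond becomes a double bond and a carbon-nitrogen double bond becomes a single bond; the class of this step holds steps that start from one molecule, taken from two public data sets and computed anew, that share one pattern of such changes with it. Of a structure only the changing bonds, and which of them have an atom in common, decide on membership; 9 non-hydrogen atoms is the largest member's size. The reactant is an open chain with no ring in it, and it carries no formal charge. C1 bears a hydroxyl group and has two further neighbours, O4 through a single bond and N7 through a double bond. Beyond C1, N7 bears an amino group. O4 bridges C1 and C6. C6 is a formyl carbon, with one hydrogen and a doubly bonded oxygen of its own. Along the chain, C1 and O4 lie between N7 and C6. At the saddle point C1, O4, C6 and N7 make up a ring of four atoms. What is new in the product is the formyl group on N7, which now bears three groups: the amino group, the formyl group and C1. C1 now carries the hydroxyl group and O4 as a doubly bonded oxygen: a carboxylic acid group on N7. Reactant and product are isomers. Counted from the minimum at the reactant end of the path: electronic energies, gas phase, geometries from B3LYP-D3(BJ)/def2-SVP throughout. -0.2 kcal/mol: by so much this step's barrier moves from B3LYP/def2-SVP, 23.2 kcal/mol, to B3LYP-D3(BJ)/def2-SVP, 23.0 kcal/mol. For that change the class's median is -0.5 kcal/mol over 50 steps computed alike; eight of ten lie between -1.0 kcal/mol and -0.1 kcal/mol; this step lies inside that span. The class's median move is small, -0.5 kcal/mol, so it is the allowance that counts; what carries over to a next step computed alike is the barrier at B3LYP/def2-SVP plus the class's median, with an allowance of 0.5 kcal/mol, as an estimate of the barrier at B3LYP-D3(BJ)/def2-SVP: the sum lay that near in eight of ten or more of the steps counted. Taken as it is, this step's barrier at B3LYP/def2-SVP misses the one at B3LYP-D3(BJ)/def2-SVP by 0.2 kcal/mol; once the median is added the distance is 0.3 kcal/mol (the sum: 22.7 kcal/mol): within the allowance; on this step the median added makes the miss larger, not smaller. This step is one of the 50 steps counted.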